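`COC[C:8]([C:7](C)=[CH2:2])=[N+:4]=[N-:5]`

At the reactant end of the path the molecule is an open chain of five atoms, C2, C7, C8, N4 and N5, with C2 and N5 at its two ends. The reaction as drawn is `COC[C:8]([C:7](C)=[CH2:2])=[N+:4]=[N-:5]>>COC[C:8]1=[C:7](C)[CH2:2][N:5]=[N:4]1`. The step drawn here, read from left to right, is a 1,5-electrocyclisation of a vinyldiazo compound to a 3H-pyrazole.

On the left-hand side of the arrow, C2 is a terminal methylene carbon, double-bonded to C7. C7 carries a methyl group. C8 carries a methoxymethyl group and is double-bonded to N4. N4 bears a positive formal charge and N5 a negative one, and both formal charges are gone from the right-hand side. That side shows one new bond, C2-N5. The product `COC[C:8]1=[C:7](C)[CH2:2][N:5]=[N:4]1` holds a five-membered ring. In the same step, C7-C8 rises to a double bond, and C2-C7 and C8-N4 each drop to a single bond. C2 is now a ring methylene, bonded to C7 and N5. N4 stays bonded to C8 and to N5, and C7 and C8 keep their methyl and methoxymethyl groups.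

The drawing fixes the two ends of this step. What it leaves open is the course between them: the place of the transition state along the path, the height of the barrier, and how far the bond change has come at the saddle point. The level is B3LYP-D3(BJ)/def2-SVP in the gas phase, the energies are given in electronic energy and a barrier is counted from the minimum at the reactant end of the path, unless something else is named. Bond orders are Wiberg bond orders in the IAO basis and charges are IAO charges. The path has a single stage.

The bond to look at on the climb is C2-N5, between the two ends of the chain. At 25% of the stretch of the path in which the bonds change, the electronic energy at B3LYP-D3(BJ)/def2-SVP in the gas phase is 22.1 kcal/mol above the minimum at the reactant end of the path, with C2-N5 at 2.35 Å (bond order 0.26).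

Where does the transition state lie? The transition state comes at 42% of the stretch of the path in which the bonds change. How high is the barrier? The climb comes out as a 25.1 kcal/mol barrier at B3LYP-D3(BJ)/def2-SVP in the gas phase, in electronic energy, above the minimum at the reactant end of the path. Beside it stands a 25.5 kcal/mol barrier at ωB97M-V/def2-TZVP//B3LYP-D3(BJ)/def2-SVP in the gas phase, in electronic energy, above the minimum at the reactant end of the path. How far has the bond change come at the transition state? Judged by how far the bond change has come at the transition state, 40% (under 40% early, over 60% late), the transition state is central; the per cent of the stretch says where it lies on the way, which is another measure.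

Past the saddle point, the atoms to look at are again C2 and N5. At 75% of the stretch of the path in which the bonds change, the electronic energy at B3LYP-D3(BJ)/def2-SVP in the gas phase is 13.0 kcal/mol above the minimum at the reactant end of the path, with C2-N5 at 1.84 Å (bond order 0.82). At 75% of that stretch the path is not yet at its end: the energy there lies 21.5 kcal/mol above the minimum at the product end of the path. The calculation gives a -8.5 kcal/mol reaction energy at B3LYP-D3(BJ)/def2-SVP in the gas phase, in electronic energy, between the minima at the two ends of the path.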